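`C/C(Br)=[C:2]1/[CH2:8][C:9](=O)[O:4]1`

Which groups sit at the reacting atoms? C2 carries a double bond out of the ring to a carbon bearing a methyl group and a bromine. C8 is a methylene carbon, C9 a carbonyl carbon, and O4 the ring oxygen. The reactant `C/C(Br)=[C:2]1/[CH2:8][C:9](=O)[O:4]1` has a four-membered ring, with C2, C8, C9 and O4 bonded in that order.

Drawn with its labels, the step is `C/C(Br)=[C:2]1/[CH2:8][C:9](=O)[O:4]1>>CC(Br)=[C:2]=[O:4].O=[C:9]=[CH2:8]`.

As drawn, from left to right, this step is a [2+2] cycloreversion of a 4-alkylidene beta-lactone to two ketenes.

Which molecules stand on the product side? The ketene `CC(Br)=[C:2]=[O:4]` is built on C2 and O4, and its other carbon bears the methyl group and the bromine. The ketene `[CH2:8]=[C:9]=O` is built on C8 and C9, with C8 as its methylene end.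

Which bonds change? C8-C2 breaks and C9-O4 breaks. No bond forms between two atoms that were unbonded. C8-C9 rises to a double bond, and O4-C2 rises to a double bond.

By reaction energy is meant the difference between the separate, relaxed molecules of the two sides; both levels are run on one set of geometries, from B3LYP-D3(BJ)/def2-SVP; electronic energies in the gas phase are used throughout.

This step's reaction energy reads 33.7 kcal/mol at B3LYP-D3(BJ)/def2-SVP and 27.7 kcal/mol at B3LYP-D3(BJ)/def2-TZVP: the reaction energy shifts by -6.0 kcal/mol.

Over 54 counted steps of this class, the median shift is -6.3 kcal/mol and eight of ten fall between -7.4 kcal/mol and -6.0 kcal/mol; this step, one of those counted, lies at the upper end of that span.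

For a further step of this class, take 6.3 kcal/mol off its reaction energy at B3LYP-D3(BJ)/def2-SVP to estimate the one at B3LYP-D3(BJ)/def2-TZVP, give or take 1.1 kcal/mol, that span's farthest reach from its median; it is the shift's spread that the margin measures: how near either level comes to the true value is another matter.

Applied to this step, the rule turns 33.7 kcal/mol into 27.4 kcal/mol (less 6.3 kcal/mol); the value computed at B3LYP-D3(BJ)/def2-TZVP is 27.7 kcal/mol; the two values lie 0.3 kcal/mol apart, inside the margin. On the same geometries the more reliable ωB97M-V/def2-TZVP gives this step a reaction energy of +34.2 kcal/mol.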